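Start with what the drawing shows. The furan `Br[c:5]1[cH:6][cH:3]o[cH:2]1` carries a bromine on C5, next to the ring carbon C2, while C3 on the other side of the oxygen has only the unsubstituted C6 as its carbon neighbour. The alkene `COC(=O)[C:8](Br)=[CH2:7]` has a plain methylene end, C7, and a carbon C8 that bears both a bromine and the methyl ester group. In the product `COC(=O)[C@:8]1(Br)[CH2:7][C@H:3]2[CH:6]=[C:5](Br)[C@@H:2]1O2` two new bonds are drawn: C3-C7 forms and C2-C8 forms. Within the furan, C3-C6 drops to a single bond, C5-C2 drops to a single bond, and C6-C5 rises to a double bond; in the alkene, C7-C8 drops to a single bond. The six reacting atoms close a ring at the transition state, which is exo with the ester s-cis, and the furan oxygen ends up as a bridge of one atom.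

How high is the climb? The forecaster reasoned that the furan would be a reluctant diene, since its cyclic stabilisation would have to be given up. It thought the doubly substituted C8 would make the bond to C2 harder to close, and it expected the ester to help somewhat. It also expected an uneven closing of the two bonds to ease part of that cost. For the reaction energy, the forecaster argued that trading two pi bonds for two sigma bonds should pay. It expected the lost stabilisation of the furan, the quaternary carbon beside a bridgehead and the oxygen bridge to take back a good part of the gain.

A convention is needed now: the level is ωB97M-V/def2-TZVP//B3LYP-D3(BJ)/def2-SVP in the gas phase and the energies are given in electronic energy, unless something else is named; a barrier is counted from the separated molecules. With that fixed, the saddle point gives an 18.9 kcal/mol barrier in electronic energy above the separated molecules at ωB97M-V/def2-TZVP//B3LYP-D3(BJ)/def2-SVP in the gas phase. The blind forecast of 20.0 kcal/mol for the barrier in electronic energy above the separated molecules at ωB97M-V/def2-TZVP//B3LYP-D3(BJ)/def2-SVP in the gas phase came out 1.1 kcal/mol too high, which counts as a hit. On the product side, the blind forecast of -13.0 kcal/mol for the reaction energy in electronic energy between the separate, relaxed molecules of the two sides at ωB97M-V/def2-TZVP//B3LYP-D3(BJ)/def2-SVP in the gas phase came out 4.0 kcal/mol too high.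

The same geometries can be put through other levels, and the barrier in electronic energy above the separated molecules in the gas phase, always with the saddle point and the minima on both sides as optimised at B3LYP-D3(BJ)/def2-SVP, comes to 13.9 kcal/mol at B3LYP-D3(BJ)/def2-SVP, 24.0 kcal/mol at B3LYP/6-31G(d), 17.5 kcal/mol at B3LYP-D3(BJ)/def2-TZVP, 19.0 kcal/mol at M06-2X/def2-TZVP and 18.9 kcal/mol at ωB97M-V/def2-TZVP. Taken against the geometry's own level, in electronic energy in the gas phase, the change from B3LYP-D3(BJ)/def2-SVP to B3LYP/6-31G(d)//B3LYP-D3(BJ)/def2-SVP raises the barrier, counted from the separated molecules, by 10.1 kcal/mol. With the triple-zeta basis, in electronic energy in the gas phase, the change from B3LYP-D3(BJ)/def2-SVP to B3LYP-D3(BJ)/def2-TZVP//B3LYP-D3(BJ)/def2-SVP raises the barrier, counted from the separated molecules, by 3.7 kcal/mol. For the third functional, in electronic energy in the gas phase, the change from B3LYP-D3(BJ)/def2-SVP to M06-2X/def2-TZVP//B3LYP-D3(BJ)/def2-SVP raises the barrier, counted from the separated molecules, by 5.2 kcal/mol.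

The medium is next. Going from the gas phase to a conductor-like polarizable continuum model of toluene at B3LYP-D3(BJ)/def2-SVP, in electronic energy, moves the barrier, counted from the separated molecules, by 0.8 kcal/mol, which counts as about the same. Going from the gas phase to the SMD (solvation model based on density) continuum model of toluene at B3LYP-D3(BJ)/def2-SVP, in electronic energy, moves the barrier, counted from the separated molecules, by 0.8 kcal/mol, which counts as about the same. With acetonitrile, going from the gas phase to a conductor-like polarizable continuum model of acetonitrile at B3LYP-D3(BJ)/def2-SVP, in electronic energy, lowers the barrier, counted from the separated molecules, by 1.6 kcal/mol. In the other model, going from the gas phase to the SMD (solvation model based on density) continuum model of acetonitrile at B3LYP-D3(BJ)/def2-SVP, in electronic energy, lowers the barrier, counted from the separated molecules, by 2.1 kcal/mol.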